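Groups on and next to the reacting atoms, straight from the drawing: `C=[CH:8]C.[H]/N=[C:6](\C)[O:9]O>>[H]/N=[C:6](\C)[C:8](=C)C.O[OH:9]`. The bonds that change in this step: a carbon-carbon bond forms, a hydrogen-oxygen bond forms, a carbon-hydrogen bond breaks and a carbon-oxygen bond breaks; the members of its class, steps that start from two molecules, drawn from a public data set and recomputed here, share this pattern. The class takes in which changing bonds share an atom and leaves out all else in a structure; in size the members go up to 10 non-hydrogen atoms.

Propene is one molecule: its central carbon, C8, carries H8 and a methyl group and has a double bond to a terminal methylene carbon. The other molecule is built around C6, which has a double bond to a nitrogen bearing one hydrogen. C6 also carries a methyl group and O9; O9 is bonded to the oxygen of a hydroxyl group, a peroxide link. The changes cross between the two molecules: C6-O9 breaks and C8-H8 breaks, while C6-C8 forms and O9-H8 forms. At the saddle point, C6, O9, H8 and C8 make up a ring of four atoms. The carbon product has C8 on C6 where O9 stood, and C6 on C8 where H8 stood, and its new C6-C8 bond joins the carbon-nitrogen double bond to the carbon-carbon double bond. The other product is hydrogen peroxide, with the former H8 now on O9.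

Gas phase, electronic energies, barriers from the separated molecules; the geometries come from B3LYP-D3(BJ)/def2-SVP. This step's barrier is 90.1 kcal/mol at M06-2X/def2-TZVP and 88.6 kcal/mol at ωB97M-V/def2-TZVP: it moves by -1.5 kcal/mol. Its class, 72 steps computed alike, has a median of -0.8 kcal/mol for that change, with eight of ten from -1.4 kcal/mol to -0.3 kcal/mol: this step lies under the lower end of that span. For a next step of this class computed alike, add the class's median to its barrier at M06-2X/def2-TZVP and allow 0.6 kcal/mol either way for the barrier at ωB97M-V/def2-TZVP: it held in eight of ten or more of these steps. This step's own barriers, 90.1 kcal/mol at M06-2X/def2-TZVP and 88.6 kcal/mol at ωB97M-V/def2-TZVP, differ by 1.5 kcal/mol; with the median added the sum reads 89.3 kcal/mol and misses by 0.7 kcal/mol: outside the allowance. This step is one of the 72 steps counted.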